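`[Pd+:2]([c:4]1cccc(c1C(=O)c1cc2c(nc(N)n2Cc2c(cccc2F)F)cc1)F)(<-[P:5](C(C)C)(C(C)C)C(C)C)<-[OH:6][B-:3](O)(O)[c:1]1ccc(cc1)F`

Next to Pd2 we see an aryl ring on C4 carrying a ketone and a fluorine, a phosphine, and the oxygen O6 of a boronate. Here is the step we put on the board: `[Pd+:2]([c:4]1cccc(c1C(=O)c1cc2c(nc(N)n2Cc2c(cccc2F)F)cc1)F)(<-[P:5](C(C)C)(C(C)C)C(C)C)<-[OH:6][B-:3](O)(O)[c:1]1ccc(cc1)F>>[Pd:2](<-[P:5](C(C)C)(C(C)C)C(C)C)([c:1]1ccc(cc1)F)(<-[OH:6][B:3](O)O)[c:4]1cccc(c1C(c1ccc2nc(n(Cc3c(F)cccc3F)c2c1)N)=O)F`. The phosphine is triisopropylphosphine, bound through P5. At B3 we count O6, two further hydroxyl groups and a fluorophenyl ring through C1. C1 already touches Pd2 at the start, though the drawing shows no bond between the two. The drawing shows a transmetalation from boron to palladium. Pd2-C1 forms and C1-B3 breaks. Energies and geometries were computed with a neural network potential named OrbMol v2.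

The forecaster, given the drawing alone, placed the aryl group at C4 opposite O6 and the phosphine opposite the incoming C1 on a cationic square-planar palladium. It judged that the tetrahedral anionic boronate, already tethered through O6, carried an electron-rich and strongly activated carbon-boron bond, and it took the contact between C1 and the metal as a sign that little reorganisation was needed. It pictured a shift across the four-membered ring of palladium, oxygen, boron and carbon, with C1 sliding into a true sigma bond as boron relaxed towards boric acid. It reasoned that the aryl group held O6 only weakly from the opposite side, while the strong donor opposite the forming bond slowed that bond somewhat, and it settled on a low barrier, below that of a neutral trigonal boron partner. It counted the loss of charge separation as the main gain in the gas phase, set some strain from the two neighbouring aryl groups against it, and called the step clearly downhill. The saddle it imagined was fairly early yet still bridged.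

We turn to the computed path. At the transition state C1 stands opposite P5, and O6 opposite C4. Pd2-C1 moves from 2.34 Å through 2.17 Å in the transition structure to 2.04 Å. For the forming bond at the saddle point the forecast stood at 2.25 Å, 0.08 Å too long. In the first minimum C1-B3 is 1.66 Å, at the transition state 1.94 Å. The forecast of 1.83 Å for the breaking bond at the saddle point proved 0.11 Å too short. B3-O6 runs from 1.55 Å in the first minimum to 1.48 Å in the transition structure and to 1.40 Å in the second minimum. The total of the angles between the oxygens at B3 moves from 330° through 340° in the transition state to 360°. Pd2-P5 runs from 2.28 Å in the first minimum to 2.33 Å at the transition state and to 2.41 Å in the second minimum. Pd2-C4 is 1.99 Å in the first minimum, 1.99 Å in the transition state and 1.98 Å in the second minimum. The potential was trained to match ωB97M-V/def2-TZVPD. With the geometry on the board, we move to the energies. The scale is gas-phase electronic energy, from the starting minimum, unless noted. We write down a 9.1 kcal/mol barrier in electronic energy and a barrier of 8.4 kcal/mol in free energy at 298 K, low modes treated after Grimme. The barrier comes from a single starting conformer. On the barrier in electronic energy the forecaster offered 9.0 kcal/mol, which is 0.1 kcal/mol too low. The board also carries a barrier of 16.5 kcal/mol in electronic energy for the way back. The end lies 7.4 kcal/mol below the start in electronic energy. In free energy at 298 K the end lies at -8.8 kcal/mol against the start. The guess of -14.0 kcal/mol for the end minus the start in electronic energy came out 6.6 kcal/mol too low. Only this step of the coupling was computed, starting from the bound boronate.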